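What happens when this nitrile oxide meets this imine, and how high is the barrier to it?

Take it slowly, and start with what sits on the reacting atoms in `C[C:2]#[N+:4][O-:7].FC(F)(F)[N:8]=[CH2:9]>>C[C:2]1=[N:4][O:7][CH2:9][N:8]1C(F)(F)F`. On the left, C2 carries a methyl group and has no hydrogen. It is joined by a triple bond to N4, and N4 is joined to O7. N4 bears the positive formal charge and O7 the negative one, so C2, N4 and O7 make up a chain of three atoms with a charged oxygen at one end. The other molecule brings two reacting atoms. N8 carries the trifluoromethyl group and is joined by a double bond to C9, a methylene end with two hydrogens and no other group.

Now read across to the product. It holds a ring of five atoms, running C2, N4, O7, C9, N8 and back to C2, and it bears no formal charges. You can count what that takes: C2-N8 forms, which joins the carbon of the chain to the nitrogen bearing the trifluoromethyl group, and O7-C9 forms, which joins the oxygen end to the methylene end. C2-N4 drops to a double bond, and N8-C9 drops to a single bond. In the product, N8 has three single bonds: to C2, to C9 and to the carbon of the trifluoromethyl group. At the saddle point the reacting atoms form a ring of five atoms. That leaves the height of the barrier to this ring closure.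

No structure was relaxed in a solvent: each number there rests on single points at the gas-phase geometries and is set against the gas phase; energies are electronic, at B3LYP-D3(BJ)/def2-SVP, the barrier counted from the complex of the two partners; 0.5 kcal/mol or less counts as about the same. The calculation gives this step a barrier of 13.3 kcal/mol in the gas phase. C2 and O7 are the two ends of the chain that closes onto N8 and C9. In the conductor-like model acetonitrile raises the barrier by 0.7 kcal/mol and toluene raises it by 0.4 kcal/mol: the second counts as about the same as in the gas phase. N4 takes neither new bond and stands between C2 and O7 in the ring of the product. In SMD acetonitrile raises the barrier by 0.6 kcal/mol and toluene raises it by 0.5 kcal/mol: the second counts as about the same as in the gas phase. Which of the two continuum models is used, the conductor-like one or SMD, moves the barrier by no more than 0.5 kcal/mol for either solvent. The charges are IAO charges. The labelled atoms are C2, the carbon bearing the methyl group, N4, the nitrogen beside it, O7, the oxygen end, N8, the nitrogen bearing the trifluoromethyl group, and C9, the methylene carbon; at them C2-N8 and O7-C9 form, C2-N4 drops to a double bond, N8-C9 drops to a single bond, and N4-O7 is drawn single on both sides. The labelled atoms bear about as much charge, whatever its sign, at the transition state as at the reactant end of the path. Take 100 steps computed alike whose labelled atoms bear about as much charge, signs aside, at the transition state: acetonitrile in the conductor-like model lowers the barrier in 46 of them, leaves it about the same in 36 and raises it in 18; this step is among the 18 with the higher barrier; in SMD acetonitrile raises this step's barrier.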